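`C[c:9]1[n:5][n:8](-c2ccncc2)[c:3](=O)[o:4]1`

C9-O4 and N8-C3 are the two bonds to be broken in the reaction as drawn: `C[c:9]1[n:5][n:8](-c2ccncc2)[c:3](=O)[o:4]1>>C[C:9]#[N+:5][N-:8]c1ccncc1.O=[C:3]=[O:4]`. As drawn, from left to right, this step is a loss of carbon dioxide from a 1,3,4-oxadiazol-2(3H)-one to a nitrile imine. The reactant is a five-membered ring with the atoms in the sequence C9, N5, N8, C3, O4. C9 bears a methyl group and has N5 as its ring neighbour on the other side. N5 carries no substituent. N8 bears a pyridine ring, joined through the carbon opposite the pyridine nitrogen. C3 carries an exocyclic carbonyl oxygen, and O4 is the ring oxygen, bonded to both C3 and C9. The two bonds that break share no atom, and C3-O4 is the ring bond that links them. Cutting both divides the ring into two fragments: one holds C3, O4 and the carbonyl oxygen, and the other holds C9, N5 and N8 with their substituents. No pair of atoms becomes bonded that was unbonded in the reactant, and no bond of the methyl group or the pyridine ring changes as drawn. The other changes are changes of bond order. C3-O4 rises to a double bond, and C3 bears two doubly bonded oxygens in carbon dioxide, `O=C=O`. The second fragment, `C[C:9]#[N+:5][N-:8]c1ccncc1`, is an open chain with C9-N5 as a triple bond. N5 has a formal positive charge and N8 a formal negative charge, where the reactant has no formal charges.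

In this class one molecule passes through the saddle point; level, geometries and harmonic frequencies: B3LYP-D3(BJ)/def2-SVP, gas phase; both barriers count from the reactant at its lowest located minimum. Zero-point energy is what a molecule's vibrations keep at absolute zero; a barrier takes in its change from starting point to saddle point. This reaction's barrier: 53.3 kcal/mol in electronic energy, 49.7 kcal/mol with zero-point energy; the correction is -3.6 kcal/mol. Over 83 counted reactions of the class: a median of -3.3 kcal/mol, -3.6 kcal/mol to -3.0 kcal/mol for four in five. A margin of 0.3 kcal/mol around the electronic barrier less 3.3 kcal/mol took in at least four in five of these reactions: keep it for a further reaction. Here: 53.3 kcal/mol less 3.3 kcal/mol leaves 50.0 kcal/mol, against 49.7 kcal/mol computed: 0.3 kcal/mol apart, inside the margin.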